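I start with the drawing: `CC(C)(C)/[CH:1]=[N+:2](/C)[O-:4].FC(F)(F)[CH:6]=[CH2:9]>>CC(C)(C)[C@@H:1]1[N:2](C)[O:4][CH2:9][C@H:6]1C(F)(F)F`. C1 carries a tert-butyl group and a hydrogen. N2 carries a methyl group and O4. On the alkene `[CH2:9]=[CH:6]C(F)(F)F`, C6 carries a trifluoromethyl group and C9 is the bare methylene end. C1-C6 forms and O4-C9 forms, and I get a ring of five atoms. That ring holds C1, N2, O4, C9 and C6. Now I swap one group. The partner becomes `[CH2:9]=[CH:6]C`, with a methyl group on C6. The change sits directly on an atom that gains a bond. Everything else stays as drawn.

What would that swap do? The forecaster reasoned that the trifluoromethyl group would lower the empty orbital of the alkene. It reasoned that the filled orbital of the nitrone should donate into that orbital, and that this stronger interaction should lower the barrier. It expected the group's greater size to add a penalty that the electronic effect would outweigh. The forecaster expected the trifluoromethyl member to have the lower barrier. It also guessed how wide the gap between the two barriers should be.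

Unless the sentence names something else, read every energy as electronic energy at ωB97M-V/def2-TZVP on geometries from B3LYP-D3(BJ)/def2-SVP in the gas phase and every barrier as measured from the separated molecules. The blind forecast that the trifluoromethyl member would have the lower barrier holds: the barrier in electronic energy above the separated molecules at ωB97M-V/def2-TZVP//B3LYP-D3(BJ)/def2-SVP in the gas phase for the methyl member, 19.0 kcal/mol, is higher than that for the trifluoromethyl member, 11.9 kcal/mol. The width of the gap: the blind forecast of 2.5 kcal/mol for the gap by which the trifluoromethyl member would lie below the other, both barriers taken in electronic energy above the separated molecules at ωB97M-V/def2-TZVP//B3LYP-D3(BJ)/def2-SVP in the gas phase, came out 4.6 kcal/mol too small. In the calculation, the barrier in electronic energy above the separated molecules at ωB97M-V/def2-TZVP//B3LYP-D3(BJ)/def2-SVP in the gas phase of the trifluoromethyl member lies 7.1 kcal/mol below that of the methyl member.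

I commit to reading the saddle points one bond at a time. Bond orders are Wiberg bond orders in the IAO basis and charges are IAO charges, at B3LYP-D3(BJ)/def2-SVP. The changed group stands on C6. I ask about C1-C6 here. C1-C6 at the transition state of the methyl member, 2.17 Å, is shorter than that bond at the transition state of the trifluoromethyl member, 2.25 Å. Next I go to the other new bond, at the methylene end. O4-C9 at the transition state of the trifluoromethyl member, 2.05 Å, is shorter than that bond at the transition state of the methyl member, 2.15 Å. How evenly do the two bonds move in the trifluoromethyl member? At the transition state of the trifluoromethyl member, O4-C9 and C1-C6 are about equally far along.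

Now the charges on the alkene carbons. I take C6. The charge on C6 at the transition state of the methyl member, -0.16 e, is more positive than that at the transition state of the trifluoromethyl member, -0.26 e. I take C9. The charge on C9 at the transition state of the methyl member, -0.23 e, is more negative than that at the transition state of the trifluoromethyl member, -0.20 e. Then the two atoms of the nitrone that receive the new bonds, C1 and O4. The two members are about the same in the charge on C1 and the charge on O4, all at the transition state.

Where on the path do these saddle points sit? The transition state is early in both members. I follow the step on to the rings, `CN1OC[C@@H](C(F)(F)F)[C@@H]1C(C)(C)C` and `C[C@@H]1CON(C)[C@H]1C(C)(C)C`. The reaction energy in electronic energy between the separate, relaxed molecules of the two sides at ωB97M-V/def2-TZVP//B3LYP-D3(BJ)/def2-SVP in the gas phase for the methyl member, -32.2 kcal/mol, is higher than that for the trifluoromethyl member, -36.3 kcal/mol. One pair of barriers remains. The barrier in electronic energy above the separated molecules at B3LYP-D3(BJ)/def2-SVP in the gas phase for the methyl member, 13.9 kcal/mol, is higher than that for the trifluoromethyl member, 5.9 kcal/mol.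

Does the O4-C9 distance go along with the barrier here?

In this pair the lower barrier in electronic energy above the separated molecules at ωB97M-V/def2-TZVP//B3LYP-D3(BJ)/def2-SVP in the gas phase goes with the shorter O4-C9 distance at the transition state.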